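`FC(F)(F)[C:1]1=[CH:7][C@@H:4](C2CC2)[O:9]1>>FC(F)(F)[C:1](/[CH:7]=[CH:4]/C1CC1)=[O:9]`

`FC(F)(F)c1cccc([C@@H:4]2[CH:7]=[C:1](C(F)(F)F)[O:9]2)c1>>FC(F)(F)c1cccc(/[CH:4]=[CH:7]/[C:1](C(F)(F)F)=[O:9])c1`

The pair shown is made of two reactions of a single class: from left to right as drawn, a four-electron ring opening of a 2H-oxete each time.

Both reactions share the four-membered ring on the left-hand side, built from O9, C1, C7 and C4, with a trifluoromethyl group on C1 and one hydrogen on C4. In that ring O9 is bonded to C1 and to C4, and the double bond lies between C1 and C7. The right-hand side of each reaction is an open chain: a trifluoromethyl ketone with C1 as its carbonyl carbon and an alkene between C7 and C4, drawn trans. O9-C4 breaks, and it is the one bond that is gone. No pair of atoms is bonded on the right that is unbonded on the left. O9-C1 rises to a double bond, C7-C4 rises to a double bond, and C1-C7 drops to a single bond. C4 is a stereocentre on the left and an alkene carbon on the right.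

The one changed group is the group on C4. In the cyclopropyl member it is a three-membered carbon ring, joined to C4 through one of its ring carbons. In the 3-(trifluoromethyl)phenyl member it is a benzene ring joined to C4 through one ring carbon, with a second trifluoromethyl group meta to that link. On both sides of each reaction this group sits directly on C4, an atom whose bonds change.

Lower means further towards the negative; at 1.0 kcal/mol or less apart, two reaction energies are too close to call; the reaction energies compared are electronic ones, for the gas phase; the four numbers rest on the structures optimised at B3LYP-D3(BJ)/def2-SVP; both reaction energies are defined alike: the difference between the reactant and the product, each at its lowest located minimum, with the left-hand side subtracted.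

At B3LYP-D3(BJ)/def2-SVP, -30.8 kcal/mol is computed as the reaction energy of the cyclopropyl member, -32.5 kcal/mol as that of the 3-(trifluoromethyl)phenyl member: a difference of 1.7 kcal/mol, and the 3-(trifluoromethyl)phenyl member lies lower.

At B3LYP-D3(BJ)/def2-TZVP the cyclopropyl member shows a reaction energy of -31.8 kcal/mol, the 3-(trifluoromethyl)phenyl member one of -33.2 kcal/mol; the two differ by 1.4 kcal/mol, with the 3-(trifluoromethyl)phenyl member the lower.

Run the 3-(trifluoromethyl)phenyl member's reaction forwards and the cyclopropyl member's backwards, on paper: the energy of that exchange is the 3-(trifluoromethyl)phenyl member's reaction energy less the cyclopropyl member's.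

From B3LYP-D3(BJ)/def2-SVP to B3LYP-D3(BJ)/def2-TZVP, -1.0 kcal/mol is the shift of the cyclopropyl member's reaction energy and -0.7 kcal/mol that of the 3-(trifluoromethyl)phenyl member's; the difference between the two changes by 0.3 kcal/mol, from -1.7 kcal/mol to -1.4 kcal/mol.

The count for this class covers 368 pairs built from 264 reactions: 0.6 kcal/mol is the median size of a difference's change, 0.9 kcal/mol that of a reaction energy's shift; in eight pairs out of ten the change is 1.2 kcal/mol or less; for the 303 pairs that can be ranked at B3LYP-D3(BJ)/def2-SVP, the ranking at B3LYP-D3(BJ)/def2-TZVP is the same in 286, reversed in none and too close to call in 17; this pair was itself counted.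

If a further pair from the class is to be judged, no correction is applied: the difference at B3LYP-D3(BJ)/def2-SVP is taken over at B3LYP-D3(BJ)/def2-TZVP, and eight times out of ten that misses by 1.2 kcal/mol or less; the lower member stays the lower in 286 of 303 pairs that can be ranked; for a single reaction energy the median shift is 0.9 kcal/mol, above the difference's 0.6 kcal/mol yet under two times that; the counts compare one setting with the other and give no verdict on either level.

Carried over unchanged, this pair's difference would be off by 0.3 kcal/mol, within the 1.2 kcal/mol allowed; the 3-(trifluoromethyl)phenyl member stays the lower member, at B3LYP-D3(BJ)/def2-SVP and at B3LYP-D3(BJ)/def2-TZVP.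

How often such an estimate holds was counted on some computed cases of the class; for further cases it may hold less often.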